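Start with the groups on the reacting atoms, as you can read them off the drawn reaction: `C[C:1]([CH3:4])=[C:9](c1ccccc1)[CH:3]=[O:6]>>C[C:1](=[CH2:4])/[C:9](c1ccccc1)=[CH:3]\[OH:6]`. The step drawn here, read from left to right, is a [1,5] sigmatropic shift of hydrogen from a methyl group, cis to the carbonyl group, to the oxygen of an enone or enal, giving a dienol. What does the reactant carry at these atoms? C1 holds two methyl groups, and C4 is the carbon of the one that bears H4. C1 is double-bonded to C9, and C9 bears a phenyl ring and the aldehyde carbon C3, whose oxygen is O6. Trace the chain from the hydrogen's carbon to the oxygen and you pass C4, C1, C9, C3 and O6. Which bonds change along it? H4-C4 breaks and H4-O6 forms. C4-C1 rises to a double bond, and C1-C9 drops to a single bond. C9-C3 rises to a double bond, and C3-O6 drops to a single bond. What is new in the product? O6 now bears the former H4 as a hydroxyl group on C3, and C4 is a methylene end on C1. C4-C1 and C9-C3 are the two double bonds of the dienol, joined through C1-C9. The class here is one where one molecule passes through the saddle point; the barriers stand above the reactant at its lowest located minimum, and B3LYP-D3(BJ)/def2-SVP, gas phase, supplied energies, geometries and harmonic frequencies. The zero-point energy is the vibrational energy left at absolute zero; the saddle point's share less the starting point's is added to the electronic barrier. This step's barrier is 25.6 kcal/mol in electronic energy and 23.1 kcal/mol with zero-point energy: a correction of -2.5 kcal/mol. With 225 of the class's steps counted the median correction is -2.6 kcal/mol; four in five range from -2.8 kcal/mol to -2.5 kcal/mol; the step told here lies at the upper end of that range. The class's lesson for a further step: electronic barrier less 2.6 kcal/mol for the barrier with zero-point energy; a margin of 0.2 kcal/mol covered at least four in five counted steps. Checked on this step itself: 23.0 kcal/mol from the rule, 23.1 kcal/mol from the calculation, a distance of 0.1 kcal/mol, inside the margin.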